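`C[C:3]1=[CH:7][C@@H:1](c2ccncc2)[O:8]1>>C[C:3](/[CH:7]=[CH:1]/c1ccncc1)=[O:8]`

`C[C:3]1=[CH:7][C@H:1](c2ncco2)[O:8]1>>C[C:3](/[CH:7]=[CH:1]/c1ncco1)=[O:8]`

Taken from left to right as drawn, the one reaction is a four-electron ring opening of a 2H-oxete and so is the other.

One group is swapped between the two: the 4-pyridyl member carries a 4-pyridyl group where the oxazol-2-yl member carries an oxazol-2-yl group. On the left-hand side of each reaction stands one molecule with a four-membered ring of one oxygen and three carbons. The ring atoms are O8, C3, C7 and C1, in that sequence around the ring, with O8 bonded to both C3 and C1. C3 holds the methyl group and a double bond to C7; C1 is the saturated ring carbon, with one hydrogen and the swapped group. On the right-hand side of each reaction stands one open-chain molecule: a methyl ketone with C3 as its carbonyl carbon, O8 as its oxygen, and a trans double bond between C7 and C1. O8-C1 breaks, and the ring is gone. O8-C3 rises to a double bond, C7-C1 rises to a double bond, and C3-C7 drops to a single bond. The swapped group sits on C1, an atom whose bonds change, on both sides of the arrow. In the 4-pyridyl member it is bonded to C1 through the ring carbon opposite the ring nitrogen; in the oxazol-2-yl member, through the ring carbon between the ring oxygen and the ring nitrogen.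

The structures of reactants and products were optimised once, at B3LYP-D3(BJ)/def2-SVP, and both levels use them; two reaction energies within 1.0 kcal/mol of each other are too close to call; otherwise the more negative one is named as the lower; right-hand side less left-hand side, taken between the reactant and the product, each at its lowest located minimum: that is either member's reaction energy; only the level changes; the reaction energies stay electronic and in the gas phase.

The reaction energies at B3LYP/def2-SVP are -30.7 kcal/mol (the 4-pyridyl member) and -33.2 kcal/mol (the oxazol-2-yl member): the oxazol-2-yl member is lower in reaction energy by 2.5 kcal/mol.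

The 4-pyridyl member has a reaction energy of -30.8 kcal/mol at B3LYP-D3(BJ)/def2-SVP, the oxazol-2-yl member one of -33.5 kcal/mol, so that the oxazol-2-yl member lies 2.7 kcal/mol lower.

The difference, the oxazol-2-yl member's reaction energy less the 4-pyridyl member's, is itself a reaction energy: that of a formal exchange, the oxazol-2-yl member's reaction run forwards and the 4-pyridyl member's run backwards.

Putting B3LYP-D3(BJ)/def2-SVP in place of B3LYP/def2-SVP shifts the 4-pyridyl member's reaction energy by -0.1 kcal/mol and the oxazol-2-yl member's by -0.3 kcal/mol; the difference reads -2.5 kcal/mol at B3LYP/def2-SVP and -2.7 kcal/mol at B3LYP-D3(BJ)/def2-SVP and so changes by 0.2 kcal/mol.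

For 368 pairs from 264 reactions of the class, a pair's difference changes by a median of 0.3 kcal/mol, against 0.6 kcal/mol for a reaction energy alone, both as sizes; in eight pairs out of ten the change is 0.6 kcal/mol or less; a lower member can be named at B3LYP/def2-SVP in 310 pairs: at B3LYP-D3(BJ)/def2-SVP the same member is lower in 297, the other in none, and the call is too close in 13; this pair is part of that count.

If a further pair from the class is to be judged, the difference at B3LYP/def2-SVP is kept as the estimate at B3LYP-D3(BJ)/def2-SVP, with 0.6 kcal/mol either way covering eight cases out of ten; of the 310 ranked pairs the ranking survives in 297; one reaction energy alone shifts by 0.6 kcal/mol in the median, at least double the 0.3 kcal/mol of a difference; whether either level is right in itself, these counts do not say.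

Carried over unchanged, this pair's difference would be off by 0.2 kcal/mol, within the 0.6 kcal/mol allowed; the ranking is the same both times: the oxazol-2-yl member lies lower at B3LYP/def2-SVP and at B3LYP-D3(BJ)/def2-SVP.

How often such an estimate holds was counted on some computed cases of the class; for further cases it may hold less often.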